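A: Read the reactant `C=[C:2]1C[C@@:5]1(O)[C@:8](C)(O)[O:3]N` as drawn. C2 is a ring carbon of a three-membered ring and carries an exocyclic methylene group. C5 is the neighbouring ring carbon, with a hydroxyl group and the side-chain carbon C8 on it. C8 bears a methyl group, a hydroxyl group and O3, and O3 carries an amino group.

B: And the product?

A: The product is `C=[C:2](C/[C:5](O)=[C:8](\C)O)[O:3]N`, an open chain. Two bonds are given up and one is made. C5-C2 breaks, which opens the ring. C8-O3 breaks. C2-O3 forms, so the aminooxy group now sits on the carbon that keeps the methylene group. C5-C8 rises to a double bond, with a hydroxyl group on each of its carbons.

B: So the reacting atoms C2, C5, C8 and O3 make a ring of four atoms at the transition state. What would one say of it from the drawings alone?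

A: A forecaster who saw only the structures expected the ring bond to give way readily, with release of the small ring as a driving force. The forecaster reasoned that the hydroxyl group on C8 could support positive character there as O3 departs. It thought the ring bond would be stretched a good deal at the saddle point, and it expected the new bond from O3 to C2 to be long and only partly made. The forecaster concluded that the ring bond would be further along in bond order than the new carbon-oxygen bond. On the barrier, the forecaster argued that four-centre migrations should be costly even with such help.

B: Then the geometry. What do the three distances look like at the saddle point?

A: The calculation gives lengths of 1.60 Å for C5-C2 and 2.02 Å for C8-O3 and 1.75 Å for C2-O3 at the transition state.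

B: Take the ring bond.

A: On C5-C2: the forecast of 2.05 Å for C5-C2 came out 0.45 Å too long.

B: And the new bond to oxygen?

A: On C2-O3: the forecast of 2.05 Å for C2-O3 came out 0.30 Å too long.

B: Distances are one thing. How far has each bond come in bond order?

A: A convention before that: charges are IAO charges and bond orders are Wiberg bond orders in the IAO basis, at B3LYP-D3(BJ)/def2-SVP on the data set's geometries. On the ring bond and the bond from C8 to oxygen: C5-C2 has made 25% of its change in bond order at the transition state, and C8-O3 has made 65% of its change in bond order. For the new bond, C2-O3 has made 50% of its change in bond order.

B: Which settles the question of the ring bond against the new bond.

A: On these two bonds: the blind forecast that C5-C2 would be further along than C2-O3 at the transition state does not hold: C2-O3 is further along than C5-C2 at the transition state.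

B: What about the two breaking bonds side by side?

A: The bond order of C8-O3 at the transition state, 0.33, is smaller than that of C5-C2, 0.73. The bond between them shows a bond order of 1.10 for C5-C8 at the transition state.

B: The forecaster spoke of positive character on C8. Where does the charge sit?

A: The calculation gives a charge of 0.35 e on C8 and a charge of -0.37 e on O3.

B: And where between the two sides does the saddle point stand as a whole?

A: On average the three forming and breaking bonds stand at 47% of their change in bond order, and the saddle point is central.

B: Now the energies. What do they refer to?

A: For the energies, what follows is electronic energy at B3LYP-D3/TZVP in the gas phase wherever nothing else is named, with each barrier counted from the reactant as the data set optimised it on its own. The RGD1 data set reports no path followed from this saddle point at a DFT level; it assigned the saddle point to this reaction with a trained classifier; the energies, at B3LYP-D3/TZVP, are the set's own, and the bond orders and charges are ours, at B3LYP-D3(BJ)/def2-SVP on the set's geometries. The data set lists this step in the opposite direction: the side told here as the reactant is the one that it lists as the product, and the barrier told here is counted from the data set's own energies of the saddle point and of that side.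

B: How high is the barrier?

A: The calculation gives a 61.8 kcal/mol barrier in electronic energy at B3LYP-D3/TZVP in the gas phase (above the reactant as the data set optimised it on its own).

B: Against what was said from the structures?

A: On the barrier: the blind forecast of 34.0 kcal/mol for the barrier in electronic energy at B3LYP-D3/TZVP in the gas phase (above the reactant as the data set optimised it on its own) came out 27.8 kcal/mol too low.

B: How do the two sides compare?

A: The calculation gives a reaction energy in electronic energy at B3LYP-D3/TZVP in the gas phase (between the molecules of the two sides, each as the data set optimised it on its own) that comes to -15.2 kcal/mol.

B: And the way back?

A: For the back reaction the calculation gives a 77.0 kcal/mol reverse barrier in electronic energy at B3LYP-D3/TZVP in the gas phase (above the product as the data set optimised it on its own).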